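`N#Cc1cccc([C@@H:5]2[CH:1]=[CH:8][CH2:6][S:9]2(=O)=O)c1`

What has to happen for this ring to give up sulfur dioxide, and how high is the barrier?

The bonds at issue are C5-S9, C6-S9, C5-C1, C8-C6 and C1-C8, and the reaction as drawn holds all of them: `N#Cc1cccc([C@@H:5]2[CH:1]=[CH:8][CH2:6][S:9]2(=O)=O)c1>>N#Cc1cccc(/[CH:5]=[CH:1]/[CH:8]=[CH2:6])c1.O=[S:9]=O`.

Start on the left. The ring has five atoms: the sulfur S9, which carries two oxygens, then C5, C1, C8 and C6 in turn, closing back to S9. C5 bears one hydrogen and the benzene ring, on which the cyano group stands meta to C5. C5 is also a stereocentre as drawn. C1 and C8 share the only double bond of the five-membered ring, and C6 is a methylene group.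

Now go to the right. S9 has no carbon neighbour there, so two bonds have to break: C5-S9 and C6-S9. S9 leaves with its two oxygens as sulfur dioxide. The other product is an open chain of four carbons, C5, C1, C8 and C6, attached to the benzene ring through C5. Every atom of the reactant turns up in one of these two products, and neither side has a formal charge. One molecule simply becomes two.

Count the bonds along the chain, carbon by carbon. No hydrogen moves: C5, C1 and C8 carry one each on both sides, and C6 carries two. C5 has parted from sulfur, and C5-C1 rises to a double bond, drawn trans, so C5 is a stereocentre no longer. C6 has parted from sulfur as well, and C8-C6 rises to a double bond, which leaves a methylene end on the chain. C1 and C8 can each hold only one double bond, so C1-C8 drops to a single bond. Nowhere in this reaction does a bond form between atoms that were unbonded. The cyano group and the benzene ring stay as they are.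

No structure was relaxed in a solvent: each number there rests on single points at the gas-phase geometries and is set against the gas phase; energies are electronic, at B3LYP-D3(BJ)/def2-SVP, the barrier counted from the minimum at the reactant end of the path; 0.5 kcal/mol or less counts as about the same.

For this split of the ring the calculation finds a barrier of 16.1 kcal/mol in the gas phase.

The conductor-like model raises the barrier by 1.0 kcal/mol in acetonitrile and raises it by 0.6 kcal/mol in toluene.

SMD raises the barrier by 0.8 kcal/mol in acetonitrile and raises it by 0.3 kcal/mol in toluene: the second counts as about the same as in the gas phase.

Which of the two continuum models is used, the conductor-like one or SMD, moves the barrier by no more than 0.5 kcal/mol for either solvent.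

Charges are IAO charges.

The labelled atoms are C5, C1, C8, C6 and S9 as drawn: C5-S9 and C6-S9 break, C5-C1 and C8-C6 rise to double bonds, and C1-C8 drops to a single bond.

The labelled atoms bear 0.61 e less charge, whatever its sign, at the transition state than at the reactant end of the path.

Of every 100 steps computed alike whose labelled atoms bear over 0.10 e less charge, signs aside, at the transition state, acetonitrile in the conductor-like model lowers the barrier in 31, leaves it about the same in 36 and raises it in 33: this step is one of the 33 with the higher barrier; in SMD acetonitrile raises this step's barrier. This step's gas-phase barrier is better taken from ωB97M-V/def2-TZVP, which on the same geometries gives 29.7 kcal/mol.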